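This case is best read slowly from the drawing. The reactant, `CCOC(=O)[C:2]1=[CH:8][C@@H:3](C)[C:4](=[O:6])[CH2:1]1`, is a five-membered cyclic ketone that also holds one ring double bond and an ethyl ester group. The ester group sits on C2, and C2 is doubly bonded to C8, which carries one hydrogen. Next along the ring comes C3, a stereocentre bearing a methyl group and one hydrogen. C3 is joined to the carbonyl carbon C4, which carries O6. The ring closes through C1, a bare methylene that links C4 back to C2. C4 therefore has two carbon neighbours, C3 and C1, one bearing a methyl group and the other bearing hydrogens alone.

The step as drawn is `CCOC(=O)[C:2]1=[CH:8][C@@H:3](C)[C:4](=[O:6])[CH2:1]1>>CCOC(=O)[C:2](/[CH:8]=[CH:3]\C)=[CH2:1].[C-:4]#[O+:6]`.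

As drawn, from left to right, this step is a cheletropic loss of carbon monoxide from a cyclic ketone to a diene.

Reading the two sides against each other, C3-C4 breaks and C1-C4 breaks. C4 leaves with O6 as `[C-:4]#[O+:6]`, and C4-O6 rises to a triple bond. C3-C8 rises to a double bond, C2-C1 rises to a double bond, and C8-C2 drops to a single bond. In `[CH2:1]=[C:2](/[CH:8]=[CH:3]\C)C(=O)OCC`, C2 keeps the ester group and now carries the terminal methylene C1, and the chain runs on through C8 to C3, which keeps its methyl group.

From these structures alone one would expect the two bonds to C4 to break within one stage, with one saddle point and no intermediate. The forecaster reasoned that the two bonds were not equivalent. It reasoned that C3, with its methyl group, would be the better stabilised carbon for partial radical or allylic character. C3-C4 should therefore lengthen ahead of C1-C4. The forecaster thought that a strong carbon-carbon sigma bond to the carbonyl carbon had to break without much compensation, and that the gain in conjugation would arrive only as the bonds grew long. That cost should set the height of the barrier. The forecaster assumed that the reaction would be roughly thermoneutral in electronic energy, and it reasoned that the transition state should therefore sit near the middle of the path.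

The path can now be followed from the reactant end. Unless something else is named, an energy here is an electronic energy at B3LYP-D3(BJ)/def2-SVP in the gas phase, and a barrier is counted from the minimum at the reactant end of the path. The charges are IAO charges and the bond orders are of Wiberg's kind, in the IAO basis. What is worth watching along the way is the carbonyl carbon C4 and the two ring bonds that hold it, C3-C4 and C1-C4. Their lengths and bond orders are the measure of how much of the ring still stands. Take a point on the climb, and read the energy beside those two bonds.

At 25% of the stretch of the path in which the bonds change the electronic energy at B3LYP-D3(BJ)/def2-SVP in the gas phase is 37.9 kcal/mol above the minimum at the reactant end of the path, with C3-C4 at 1.88 Å (bond order 0.71), C1-C4 at 1.80 Å (0.78).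

Where on the same stretch does the transition state lie? The transition state lies at 55% of the stretch of the path in which the bonds change. The same two bonds are the ones to read at that place, with the energy beside them.

At 55% of the stretch of the path in which the bonds change the electronic energy at B3LYP-D3(BJ)/def2-SVP in the gas phase is 55.0 kcal/mol above the minimum at the reactant end of the path, with C3-C4 at 2.18 Å (bond order 0.35), C1-C4 at 2.13 Å (0.40). At 55% of that stretch the path is not yet at its end: the energy there lies 25.8 kcal/mol above the minimum at the product end of the path. The calculation gives a reaction energy of 29.2 kcal/mol in electronic energy between the minima at the two ends of the path at B3LYP-D3(BJ)/def2-SVP in the gas phase. At this level the reaction lies further uphill than the roughly thermoneutral one that the forecaster assumed.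

How high is the saddle point? The climb to it comes out as a barrier in electronic energy above the minimum at the reactant end of the path at B3LYP-D3(BJ)/def2-SVP in the gas phase that comes to 55.0 kcal/mol. Beside it stands a barrier in electronic energy above the minimum at the reactant end of the path at ωB97M-V/def2-TZVP//B3LYP-D3(BJ)/def2-SVP in the gas phase that comes to 58.3 kcal/mol. On the height of the barrier, the blind forecast of 48.0 kcal/mol for the barrier in electronic energy above the minimum at the reactant end of the path at B3LYP-D3(BJ)/def2-SVP in the gas phase lies 7.0 kcal/mol under the calculated value.

The place of the saddle point on the path is the next matter. The blind forecast that the transition state would be central does not hold: judged by how far the bond changes have come, the transition state is late.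

Then there are the two bonds to C4, taken one against the other. How far along the stretch does each of them reach the middle of its change? C3-C4 reaches half of its change at 46% of the stretch of the path in which the bonds change, and C1-C4 reaches half of its change at 49% of that stretch. At the transition state, C3-C4 and C1-C4 are about equally far along. The blind forecast that C3-C4 would change before C1-C4 along the path stays open: the calculation does not settle it.

There remains the count of stages along the path as a whole.

The forecast that the path would run in one stage holds: the path has a single stage.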